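`C[c:4]1o[c:8](N)[n:3][cH:7]1`

Four bonds carry this step. C4-C8 forms across the five-membered ring of `C[c:4]1[cH:7][n:3][c:8](N)o1`. In the drawn structures, C4-C7 drops to a single bond, C7-N3 rises to a double bond, and N3-C8 drops to a single bond. With labels, the reaction is `C[c:4]1o[c:8](N)[n:3][cH:7]1>>C[C@:4]12O[C@@:8]1(N)[N:3]=[CH:7]2`. C4 bears the methyl group and C8 the amino group, and both are bonded to the ring oxygen. The new bond therefore closes a three-membered ring of C4, C8 and that oxygen in the product `C[C@@:4]12[CH:7]=[N:3][C@:8]1(N)O2`, fused to a four-membered ring of C4, C7, N3 and C8. At the saddle point C4 and C8 form a ring of three atoms with the spectator oxygen, while the changing bonds make the larger ring of C4, C7, N3 and C8.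

The saddle point and the minima on both sides of it were optimised at B3LYP-D3(BJ)/def2-SVP in the gas phase, and every other level discussed below is a single point on those geometries. What remains open is a matter of energy. How high is the climb to a bicyclic product of this kind, where does the product lie against the reactant, and how much do these values move when the level is changed?

The convention comes first: barriers are counted from the minimum at the reactant end of the path; unless something else is named they are given in electronic energy, in the gas phase, at B3LYP-D3(BJ)/def2-SVP. For the climb, the calculation gives an 89.9 kcal/mol barrier in electronic energy above the minimum at the reactant end of the path at B3LYP-D3(BJ)/def2-SVP in the gas phase. For the product end of the path, it gives a reaction energy of 77.9 kcal/mol in electronic energy between the minima at the two ends of the path at B3LYP-D3(BJ)/def2-SVP in the gas phase.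

The nearest relative by name is the same level without its dispersion term. Here the calculation gives an 89.7 kcal/mol barrier in electronic energy above the minimum at the reactant end of the path at B3LYP/def2-SVP//B3LYP-D3(BJ)/def2-SVP in the gas phase, and beside it a reaction energy of 77.9 kcal/mol in electronic energy between the minima at the two ends of the path at B3LYP/def2-SVP//B3LYP-D3(BJ)/def2-SVP in the gas phase. As for the contribution of the correction, at B3LYP-D3(BJ)/def2-SVP, in electronic energy, the D3(BJ) dispersion term moves the barrier, counted from the minimum at the reactant end of the path, by 0.2 kcal/mol, which counts as about the same.

The remaining level differs in both its parts. The calculation there gives an 88.1 kcal/mol barrier in electronic energy above the minimum at the reactant end of the path at M06-2X/def2-TZVP//B3LYP-D3(BJ)/def2-SVP in the gas phase. Its value for the product end is a reaction energy of 74.1 kcal/mol in electronic energy between the minima at the two ends of the path at M06-2X/def2-TZVP//B3LYP-D3(BJ)/def2-SVP in the gas phase. Set against the level of the geometry, going from B3LYP-D3(BJ)/def2-SVP to M06-2X/def2-TZVP//B3LYP-D3(BJ)/def2-SVP, in electronic energy in the gas phase, lowers the barrier, counted from the minimum at the reactant end of the path, by 1.8 kcal/mol.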